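Notes to self on what the barrier of this cycloaddition means. Start from the drawings. The three-atom partner `[N-:5]=[N+:8]=[O:4]` has N5 at one end, O4 at the other and N8 in the middle. The ring partner `COC(=O)[C:9]1=[CH:2]C(=O)C=CC1=O` is a six-membered ring with two ketone groups; C9 carries the methyl ester and sits next to one ketone carbon, C2 carries a hydrogen and sits next to the other one. In the product `COC(=O)[C@:9]12C(=O)C=CC(=O)[C@H:2]1[N:5]=[N:8][O:4]2` the bonds O4-C9 and N5-C2 are new, and C9-C2 and N8-O4 each drop to a single bond. At the saddle point the reacting atoms form a ring of five atoms, and a carbonyl group is turned s-cis to the reacting double bond beside it.

The forecaster reasoned that the three-atom partner is a stable, linear and electron-poor dipole. It reasoned that the alkene is electron-poor too, so the pairing should get no help from charge transfer. Bending the dipole and pyramidalizing C9 were expected to cost energy as well, so the barrier should lie above that of common cycloadditions. For the reaction energy the forecaster argued that the new single bonds should pay, but that the lost conjugation of the enedione and the ester and a weak bond in the new ring would eat into the gain.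

Convention before any energy: what follows is electronic energy at ωB97M-V/def2-TZVP on geometries from B3LYP-D3(BJ)/def2-SVP in the gas phase wherever nothing else is named, with each barrier counted from the separated molecules. For the climb to the saddle point I get a barrier in electronic energy above the separated molecules at ωB97M-V/def2-TZVP//B3LYP-D3(BJ)/def2-SVP in the gas phase that comes to 31.0 kcal/mol. On that number, the blind forecast of 30.0 kcal/mol for the barrier in electronic energy above the separated molecules at ωB97M-V/def2-TZVP//B3LYP-D3(BJ)/def2-SVP in the gas phase lies 1.0 kcal/mol under the calculated value and counts as a hit. The blind forecast of -8.0 kcal/mol for the reaction energy in electronic energy between the separate, relaxed molecules of the two sides at ωB97M-V/def2-TZVP//B3LYP-D3(BJ)/def2-SVP in the gas phase lies 5.8 kcal/mol under the calculated value.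

Now the kind of energy. With vibrations in their ground state, going from electronic energy to electronic energy with zero-point energy at B3LYP-D3(BJ)/def2-SVP in the gas phase moves the barrier, counted from the separated molecules, by 0.6 kcal/mol, which counts as about the same. The enthalpy of activation is the difference in enthalpy between saddle point and starting point, meaning electronic energy with zero-point and thermal terms added. Here going from electronic energy to enthalpy at B3LYP-D3(BJ)/def2-SVP in the gas phase moves the barrier, counted from the separated molecules, by 0.1 kcal/mol, which counts as about the same. The free energy is the next stop: going from electronic energy to free energy (harmonic, 1 atm) at B3LYP-D3(BJ)/def2-SVP in the gas phase raises the barrier, counted from the separated molecules, by 11.7 kcal/mol. Treating the low modes differently leaves a barrier in free energy (low modes after Grimme, 1 atm) above the separated molecules at ωB97M-V/def2-TZVP//B3LYP-D3(BJ)/def2-SVP in the gas phase that comes to 43.0 kcal/mol. Changing the standard state as well leaves a barrier in free energy (low modes after Grimme, 1 M) above the separated molecules at ωB97M-V/def2-TZVP//B3LYP-D3(BJ)/def2-SVP in the gas phase that comes to 41.1 kcal/mol.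

Last, the starting point of the count. The two partners form a complex, and from there the same saddle point has a barrier in electronic energy above the complex of the two partners at ωB97M-V/def2-TZVP//B3LYP-D3(BJ)/def2-SVP in the gas phase that comes to 34.7 kcal/mol. At the level of the geometries, counted from the complex of the two partners the barrier in electronic energy at B3LYP-D3(BJ)/def2-SVP in the gas phase is 5.1 kcal/mol higher than counted from the separated molecules. One caution: in a basis of this size each partner borrows the other's basis functions once the two are close, which lowers the complex and the transition state by a few kcal/mol against the separated molecules (basis-set superposition).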